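Let's put the step on the board: `CC(=O)[N-:7]/[N+:9](C)=[N:4]/C.C1C[CH:8]=[CH:6]O1>>CC(=O)[N:7]1[N:9](C)[N:4](C)[C@H:6]2OCC[C@@H:8]12`. Start with the chain of three nitrogens. N7 carries the formal negative charge and an acetyl group. N9, the middle atom, carries the formal positive charge and a methyl group. N4, at the other end, carries a methyl group and is drawn double-bonded to N9. The alkene partner is a five-membered ring holding one oxygen. In that ring C6 is bonded directly to the oxygen, and C8 is bonded to a methylene group.

Reading across the arrow, two bonds form, N4-C6 and N7-C8. N4-N9 drops to a single bond, and C6-C8 drops to a single bond. The product carries no formal charges. Its oxygen ring now shares an edge with a new five-membered ring of three nitrogens and two carbons.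

The step drawn here, read from left to right, is a 1,3-dipolar cycloaddition of an azimine to an alkene.

The saddle point we take up has the endo shape. Now the questions for the board. How high is that saddle point? Which number do we mean when we say "the barrier"? How far does the figure move when the level of theory changes, and how far when a surrounding medium enters?

We fix the convention now: what follows is electronic energy at ωB97M-V/def2-TZVP on geometries from B3LYP-D3(BJ)/def2-SVP in the gas phase, with each barrier counted from the separated molecules, wherever nothing else is named. On that footing the climb comes out as a barrier of 15.2 kcal/mol above the separated molecules, in electronic energy at ωB97M-V/def2-TZVP//B3LYP-D3(BJ)/def2-SVP in the gas phase.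

Next we keep the structures and change only the method for the energy. Side by side, one set of structures, the saddle point and the minima on both sides as optimised at B3LYP-D3(BJ)/def2-SVP, gives a barrier in electronic energy above the separated molecules in the gas phase of 6.0 kcal/mol at B3LYP-D3(BJ)/def2-SVP, 12.5 kcal/mol at B3LYP-D3(BJ)/def2-TZVP, 10.3 kcal/mol at M06-2X/6-31G(d), 12.8 kcal/mol at ωB97X-D/6-311+G(d,p) and 15.2 kcal/mol at ωB97M-V/def2-TZVP. We take the geometry's own level as the reference and go through the others one at a time. In the first comparison, going from B3LYP-D3(BJ)/def2-SVP to B3LYP-D3(BJ)/def2-TZVP//B3LYP-D3(BJ)/def2-SVP, in electronic energy in the gas phase, raises the barrier, counted from the separated molecules, by 6.5 kcal/mol. In the next, going from B3LYP-D3(BJ)/def2-SVP to M06-2X/6-31G(d)//B3LYP-D3(BJ)/def2-SVP, in electronic energy in the gas phase, raises the barrier, counted from the separated molecules, by 4.3 kcal/mol. And in the third, going from B3LYP-D3(BJ)/def2-SVP to ωB97X-D/6-311+G(d,p)//B3LYP-D3(BJ)/def2-SVP, in electronic energy in the gas phase, raises the barrier, counted from the separated molecules, by 6.8 kcal/mol.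

What about the medium? We have two solvents on the board, each under two continuum models. Taking the one solvent, the barrier, counted from the separated molecules, rises by 3.5 kcal/mol on the way from the gas phase into a conductor-like polarizable continuum model of acetonitrile, at B3LYP-D3(BJ)/def2-SVP, in electronic energy; alongside it, the barrier, counted from the separated molecules, rises by 3.3 kcal/mol on the way from the gas phase into the SMD (solvation model based on density) continuum model of acetonitrile, at B3LYP-D3(BJ)/def2-SVP, in electronic energy. Then the other solvent: the barrier, counted from the separated molecules, rises by 2.0 kcal/mol on the way from the gas phase into a conductor-like polarizable continuum model of toluene, at B3LYP-D3(BJ)/def2-SVP, in electronic energy; alongside it, the barrier, counted from the separated molecules, rises by 1.6 kcal/mol on the way from the gas phase into the SMD (solvation model based on density) continuum model of toluene, at B3LYP-D3(BJ)/def2-SVP, in electronic energy.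

Where does the step lead? The path has a reaction energy of -36.7 kcal/mol between the minima at the two ends of the path, in electronic energy at ωB97M-V/def2-TZVP//B3LYP-D3(BJ)/def2-SVP in the gas phase. It also has a reaction energy of -33.1 kcal/mol between the minima at the two ends of the path, in electronic energy at B3LYP-D3(BJ)/def2-SVP in the gas phase.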